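Which bonds have to be made and broken in `CC(C)O[C@H:9]1[CH:8]=[C:6](C(F)(F)F)[O:1]1>>CC(C)O/[CH:9]=[CH:8]/[C:6](C(F)(F)F)=[O:1]`? O1-C9 breaks, and it is the one bond that the drawing takes away outright. No two atoms that stood apart become bonded. The other changes are changes of order between atoms already joined: O1-C6 rises to a double bond, C8-C9 rises to a double bond, and C6-C8 drops to a single bond. As drawn, from left to right, this step is a four-electron ring opening of a 2H-oxete.

The reactant holds a four-membered ring. Its members are O1, C6, C8 and C9, and the ring is lost when O1-C9 breaks. C9 carries the isopropoxy group and C6 carries the trifluoromethyl group, and neither group changes its carbon. C9 is a stereocentre in the reactant and ceases to be one in the product, where C8 and C9 each carry one hydrogen. A drawing of two ends is a claim about two ends and nothing more, so the stretch between them has to be checked atom by atom, with O1-C9 as the bond to watch.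

The terms come next. To begin with, what follows is electronic energy at B3LYP-D3(BJ)/def2-SVP in the gas phase wherever nothing else is named, with each barrier counted from the minimum at the reactant end of the path. In the same way, the bond orders are of Wiberg's kind, in the IAO basis and the charges are IAO charges.

How long is O1-C9 at a point close to the start of the stretch, and what bond order does it carry there? The point at 4% of the stretch of the path in which the bonds change has an electronic energy at B3LYP-D3(BJ)/def2-SVP in the gas phase of 2.2 kcal/mol above the minimum at the reactant end of the path, with 1.59 Å for O1-C9 (bond order 0.75).

Where along the stretch does the change in O1-C9 reach its midpoint? O1-C9 is half changed at 47% of the stretch of the path in which the bonds change.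

And where does the transition state lie? The transition state is reached at 49% of that stretch.

How high is that saddle point, and what does a second level make of it? The climb comes out as a barrier of 6.9 kcal/mol above the minimum at the reactant end of the path, in electronic energy at B3LYP-D3(BJ)/def2-SVP in the gas phase. Beside it stands a barrier of 9.4 kcal/mol above the minimum at the reactant end of the path, in electronic energy at ωB97M-V/def2-TZVP//B3LYP-D3(BJ)/def2-SVP in the gas phase.

How far has the bond change come at the transition state? Judged by how far the bond change has come at the transition state, 53% (under 40% early, over 60% late), the transition state is central; the per cent of the stretch says where it lies on the way, which is another measure. The path runs in one stage.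

Back to O1-C9 on the far side of the saddle point: what remains of it? The point at 97% of the stretch of the path in which the bonds change has an electronic energy at B3LYP-D3(BJ)/def2-SVP in the gas phase of 0.8 kcal/mol below the minimum at the reactant end of the path, with 2.36 Å for O1-C9 (bond order 0.11).

At 97% of that stretch the path is not yet at its end: the energy there lies 31.0 kcal/mol above the minimum at the product end of the path. The calculation gives a reaction energy of -31.8 kcal/mol between the minima at the two ends of the path, in electronic energy at B3LYP-D3(BJ)/def2-SVP in the gas phase.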